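Look at the reaction with me: `C[Si](C)(C)C[C:6]([CH:5]=[CH2:8])=[N+:2]=[N-:9]>>C[Si](C)(C)C[C:6]1=[CH:5][CH2:8][N:9]=[N:2]1`. What sits on the reacting atoms? Start at C6, the carbon that holds the diazo group. It has three neighbours: N2, the vinyl carbon C5, and a methylene group, and that methylene group carries a trimethylsilyl group. The silicon atom stands two bonds away from C6. C5 carries one hydrogen, and C8, at the end of the vinyl group, carries two. N2 and N9 bear no substituent: N2 is drawn with a formal plus charge and N9 with a formal minus charge. The one group beyond the vinyl and diazo units is therefore the silylated methylene group on C6, right next to C5 and N2.

The step drawn here, read from left to right, is a 1,5-electrocyclisation of a vinyldiazo compound to a 3H-pyrazole.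

What is the molecule on the left? It is an open chain of reacting atoms, running N9, N2, C6, C5, C8, with C6 in the middle. It contains no ring. And on the right? The product holds a five-membered ring. Its members are C6, C5, C8, N9 and N2, in that sequence around the ring.

Which bonds change? You can read them off the two drawings. C8-N9 forms: this is the one new bond of the step, and it joins the two ends of the chain. C5-C6 rises to a double bond. C8-C5 drops to a single bond. C6-N2 drops to a single bond. N2-N9 is drawn as a double bond on both sides of the arrow. No bond breaks. The formal charges on N2 and N9 stand on the left alone; the structure on the right has none.

Does any hydrogen move? No: C5 keeps its one hydrogen and C8 its two. In the product, C8 is the ring carbon with two hydrogens, bonded to C5 and N9. And the silylated methylene group? It stays on C6, which is now a ring carbon, doubly bonded to C5 and singly bonded to N2. So much for the two ends; where on the path between them does the saddle point lie?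

How far a bond has come means the share that it has made of its change in Wiberg bond order between the path's two ends; energies are electronic, at B3LYP-D3(BJ)/def2-SVP, in the gas phase, counted from the minimum at the reactant end of the path. The step has a barrier of 23.2 kcal/mol and a reaction energy of -10.7 kcal/mol. At the saddle point C8-N9 measures 2.24 Å (bond order 0.44). The 58 steps of its class, computed alike, have a median of 41% for how far the forming bond has come at the saddle point, and eight of ten lie between 38% and 43%; here it is 37%: this step lies at the lower edge of that span. Halved at the median of their reaction energies, -2.4 kcal/mol, these steps show a median of 40% at the saddle points of the half with the lower reaction energies and of 42% in the other half: in this class the bonds have come less far at the saddle points of the steps with the lower reaction energies; this step is of the half with the lower reaction energies. Three classes computed alike, in the order of their median reaction energies, each with that median and with the median of how far the bonds have come at its saddle points: 120 steps of the kind an epoxidation of an alkene by a peracid (the Prilezhaev reaction): -52.6 kcal/mol, 28%; 342 steps of the kind a [2+2] cycloaddition of a ketene with a carbonyl compound to a beta-lactone: -30.7 kcal/mol, 34%; this step's own class, 58 steps: -2.4 kcal/mol, 41%. With the geometries unchanged, a better level, ωB97M-V/def2-TZVP, gives this step a reaction energy of -18.4 kcal/mol. At ωB97M-V/def2-TZVP the median reaction energy for this step's class would be about -9 kcal/mol in place of -2.4 kcal/mol.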